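`CC/[C:7](C)=[S+:9]/[O-:8].COC(=O)[CH:4]=[CH2:6]`

What happens, bond by bond, when this sulfine meets this alkene?

Begin with the ring of five atoms in which the bonds change: C7, C6, C4, O8 and S9. The reaction as drawn is `CC/[C:7](C)=[S+:9]/[O-:8].COC(=O)[CH:4]=[CH2:6]>>CC[C@@:7]1(C)[S:9][O:8][C@@H:4](C(=O)OC)[CH2:6]1`. As drawn, from left to right, this step is a 1,3-dipolar cycloaddition of a sulfine (a thiocarbonyl oxide) to an alkene.

Now read the two partners atom by atom. In the sulfine, C7 carries a methyl group and an ethyl group and is doubly bonded to S9. S9 bears the formal positive charge and is joined to O8, which bears the formal negative charge. In the alkene, C4 carries the ester group, and C6 is the methylene end, doubly bonded to C4.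

Two new bonds close the ring. C7-C6 forms between the central carbon of the sulfine and the methylene end of the alkene. O8-C4 forms between the oxygen of the sulfine and the carbon that bears the ester group. C7-S9 drops to a single bond, and so does C6-C4. S9-O8 is drawn as a single bond on both sides of the arrow, and the drawing on the right shows neither formal charge. In that drawn ring, S9 and O8 stand side by side, C7 is bonded to S9, C4 is bonded to O8, and C6 links C7 with C4. Both C7 and C4 are stereocentres there.

Two pairs of atoms deserve our attention along the path: C7 with C6, and O8 with C4. What follows is electronic energy at B3LYP-D3(BJ)/def2-SVP in the gas phase wherever nothing else is named, with each barrier counted from the complex of the two partners. By bond order is meant the Wiberg bond order in the IAO basis.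

In the calculation, start from the distances C7-C6 and O8-C4. 1% into the stretch of the path in which the bonds change, the electronic energy at B3LYP-D3(BJ)/def2-SVP in the gas phase stands at 7.4 kcal/mol above the complex of the two partners; C7-C6 is 2.70 Å long (bond order 0.06), O8-C4 is 2.70 Å long (0.04).

Where does the transition state lie? The transition state comes at 43% of the stretch of the path in which the bonds change. Judged by how far the bond changes have come, the transition state is early.

Which of the two new bonds has come further at that point? At the transition state, C7-C6 is further along than O8-C4.

How high does the energy stand at the transition state? The calculation gives a 17.3 kcal/mol barrier in electronic energy above the complex of the two partners at B3LYP-D3(BJ)/def2-SVP in the gas phase. Beside it stands a 24.1 kcal/mol barrier in electronic energy above the complex of the two partners at ωB97M-V/def2-TZVP//B3LYP-D3(BJ)/def2-SVP in the gas phase.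

In how many stages do the bonds change? Along the path the bonds change in one stage.

And do C7-C6 and O8-C4 change together or one after the other? Along the path C7-C6 changes before O8-C4.

At what point is each of the two half changed? C7-C6 is half changed at 44% of the stretch of the path in which the bonds change, and O8-C4 is half changed at 66% of that stretch.

Now turn once again to C7 with C6 and to O8 with C4. 49% into the stretch of the path in which the bonds change, the electronic energy at B3LYP-D3(BJ)/def2-SVP in the gas phase stands at 16.8 kcal/mol above the complex of the two partners; C7-C6 is 1.98 Å long (bond order 0.58), O8-C4 is 2.25 Å long (0.31).

The point at 49% of that stretch is not the path's end: its energy stands 43.5 kcal/mol above the minimum at the product end of the path. The calculation finds a reaction energy in electronic energy between the minima at the two ends of the path at B3LYP-D3(BJ)/def2-SVP in the gas phase that comes to -26.7 kcal/mol. A basis as small as def2-SVP describes oxidised sulfur poorly. This step's reaction energy is better taken from ωB97M-V/def2-TZVP, which on the same geometries gives -23.8 kcal/mol.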